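Look at what sits on the reacting atoms in this drawing: `n1cn(-c2cc(ncn2)NC(=S)NCC)cc1CN(CC)C[C:5]#[CH:8].[N:9](c1ccc(cc1)OC)=[N+:6]=[N-:7]>>C(N(C[c:5]1[cH:8][n:9](-c2ccc(cc2)OC)[n:6][n:7]1)CC)c1ncn(c1)-c1ncnc(c1)NC(NCC)=S`. C8 is the terminal alkyne carbon, and it carries one hydrogen. C5, its partner in the triple bond, carries a methylene group, and that methylene is joined to a tertiary amine nitrogen that also bears an ethyl group. On the azide, N9 bears the anisyl ring, N7 is the terminal nitrogen, and N6 is the central atom. What has to form? Two bonds: C8-N9 and C5-N7. The drawing shows a cycloaddition of an azide to a terminal alkyne that gives the 1,4-triazole.

How high should the barrier be? The forecaster thought the alkyne unactivated. The forecaster reasoned that the propargylic amine offered no conjugation and only a mild inductive pull. It reasoned that the main cost would be bending both the azide and the alkyne out of their linear shapes. The forecaster thought the barrier should lie near that of simple alkyl-substituted alkynes with azides.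

And which forming bond should be the shorter one? The forecaster expected the unhindered carbon C8 to approach closely. It reasoned that N9 carried substantial electron density. The forecaster concluded that C8-N9 should be the shorter bond at the saddle point. C5 was thought to be the harder carbon to reach, so C5-N7 should be the longer of the two. The origin of the structures and energies is a neural network potential, OrbMol v2. The potential was trained to match ωB97M-V with def2-TZVPD. A small network taught on like steps at the potential's target DFT level corrected geometries and energies alike.

Now the transition state. How long are the two new bonds there? The computed structure has lengths of 2.16 Å for C8-N9 and 2.11 Å for C5-N7 at the transition state. The forecast of 2.08 Å for C8-N9 came out 0.08 Å too short. On the other new bond, the forecast of 2.26 Å for C5-N7 turned out 0.15 Å too long.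

Wiberg bond orders and charges come from GFN2-xTB. What do the forming bonds show? You find a bond order of 0.25 for C8-N9 at the saddle and a bond order of 0.28 for C5-N7. Inside the alkyne unit you meet a bond order of 2.57 for C8-C5, and inside the azide unit a bond order of 1.42 for N9-N6 and a bond order of 2.08 for N6-N7.

So how high is the climb? Numbers mean gas-phase electronic energy, measured from the isolated molecules. For this step you are looking at a barrier that comes to 8.6 kcal/mol. The blind forecast of 18.0 kcal/mol for the barrier turned out 9.4 kcal/mol too high. The path started from one starting conformer.

And where does the step finish? The two sides differ by a -82.8 kcal/mol reaction energy between the isolated, relaxed molecules of the two sides.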